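Start with the groups you can see on the drawing: `COC(=O)[c:6]1[n:7][n:9][n:2](C(C)C)[n:5]1>>COC(=O)[C:6]#[N+:5][N-:2]C(C)C.[N:7]#[N:9]`. As drawn, from left to right, this step is a loss of dinitrogen from a 2-substituted tetrazole to a nitrile imine. What sits on C6? A methyl ester group, joined to the ring through its carbonyl carbon. And on N2? An isopropyl group, joined through the carbon that carries its two methyl groups. What lies between those two ring atoms? Count round the five-membered ring and you find N5 on one side, and N7 and N9 on the other. Which bonds break? Two of them: C6-N7 and N2-N9. That frees N7 and N9 as dinitrogen, and you see N7-N9 drawn there as a triple bond. What is the other product? An open chain, running from the ester group through C6 and N5 to N2, which keeps its isopropyl group. You see C6-N5 drawn there as a triple bond, with a formal positive charge on N5 and a formal negative charge on N2. Barriers are told in electronic energy, at B3LYP-D3(BJ)/def2-SVP; barriers are heights above the reactant at its lowest located minimum; a solvent model enters by single points alone, on the geometries optimised in the gas phase. From a conductor-like polarizable continuum model of acetonitrile to the SMD (solvation model based on density) continuum model of acetonitrile this step's barrier goes from 45.9 kcal/mol to 47.2 kcal/mol; that makes a shift of +1.3 kcal/mol. With 274 steps of this class counted, the same change of model shifts the barrier by +1.1 kcal/mol in the median, and by +0.7 kcal/mol to +1.3 kcal/mol in eight of ten; this step, itself counted, lies at the upper edge of that span. Turning to a further step of this class, to get the barrier in the SMD model of acetonitrile, add 1.1 kcal/mol to the one in the conductor-like model of acetonitrile; the margin that goes with the estimate is 0.4 kcal/mol, the farthest that the span runs from its median; what the margin covers is the shift's spread among the counted steps, not a model's error. Worked through for this step, 45.9 kcal/mol plus 1.1 kcal/mol equals 47.0 kcal/mol, while the SMD model of acetonitrile gives 47.2 kcal/mol, a distance of 0.2 kcal/mol, inside the margin; the barrier in the conductor-like model of acetonitrile, left as it is, lies 1.3 kcal/mol from the value computed in the SMD model of acetonitrile.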